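Question: for the cycloaddition `CC(=O)O/[CH:7]=[CH:3]/[CH:1]=[CH2:5].NC(=O)[CH:4]=[CH2:8]>>CC(=O)O[C@@H:7]1[CH:3]=[CH:1][CH2:5][C@@H:4](C(N)=O)[CH2:8]1`, how does the computed barrier depend on the level of theory applied to one set of optimised structures?

Answer. Start with the groups on the reacting atoms. In the diene `CC(=O)O/[CH:7]=[CH:3]/[CH:1]=[CH2:5]` the acetoxy group is bonded through its oxygen to C7, one end of the four-carbon chain C7, C3, C1, C5. The other end, C5, is an unsubstituted methylene carbon. In the alkene `NC(=O)[CH:4]=[CH2:8]` the primary amide group is attached to C4, and C8 is a methylene end.

The product `CC(=O)O[C@@H:7]1[CH:3]=[CH:1][CH2:5][C@@H:4](C(N)=O)[CH2:8]1` tells which bonds change. C5-C4 forms and C7-C8 forms, and these two new bonds close a six-membered carbon ring. C1-C3 rises to a double bond. C5-C1 drops to a single bond, C3-C7 drops to a single bond and C4-C8 drops to a single bond. The amide-bearing carbon C4 therefore ends up next to C5, and the acetoxy-bearing carbon C7 next to C8.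

At the saddle point the reacting atoms form a ring of six atoms, the diene is s-cis and the approach is exo. The saddle point and the minima on both sides were optimised at B3LYP-D3(BJ)/def2-SVP in the gas phase. Every other level enters as a single-point energy on those structures.

Two things are open. What does going to each of the other levels do to the barrier, and by how much? How high is the barrier at each level?

A convention comes before any energy: unless something else is named, an energy here is an electronic energy at B3LYP-D3(BJ)/def2-SVP in the gas phase, and a barrier is counted from the separated molecules.

The shifts are taken from the level of the geometries. For the related level on the same basis set, in electronic energy in the gas phase, the change from B3LYP-D3(BJ)/def2-SVP to B3LYP/def2-SVP//B3LYP-D3(BJ)/def2-SVP raises the barrier, counted from the separated molecules, by 10.6 kcal/mol. For the remaining level, in electronic energy in the gas phase, the change from B3LYP-D3(BJ)/def2-SVP to M06-2X/6-311+G(d,p)//B3LYP-D3(BJ)/def2-SVP raises the barrier, counted from the separated molecules, by 3.5 kcal/mol.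

The barriers themselves come next, in the same order of levels: keeping the structures of the saddle point and of the minima on both sides as B3LYP-D3(BJ)/def2-SVP gave them, the barrier in electronic energy above the separated molecules in the gas phase is 12.7 kcal/mol at B3LYP-D3(BJ)/def2-SVP, 23.3 kcal/mol at B3LYP/def2-SVP and 16.2 kcal/mol at M06-2X/6-311+G(d,p).

The reaction energies take the same order. At the level of the geometries the calculation finds a reaction energy of -47.0 kcal/mol in electronic energy between the separate, relaxed molecules of the two sides at B3LYP-D3(BJ)/def2-SVP in the gas phase. The second level has a reaction energy of -37.0 kcal/mol in electronic energy between the separate, relaxed molecules of the two sides at B3LYP/def2-SVP//B3LYP-D3(BJ)/def2-SVP in the gas phase. The third level yields a reaction energy of -48.4 kcal/mol in electronic energy between the separate, relaxed molecules of the two sides at M06-2X/6-311+G(d,p)//B3LYP-D3(BJ)/def2-SVP in the gas phase.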